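The question: how high is the barrier of the step below, and what does that number mean once the kind of energy and the level of theory are varied?

The structures of the step, `FC(F)[CH2:1][OH:8].COC(=O)C[N:7]=[C:5](C)C>>FC(F)[CH:1]=[O:8].COC(=O)C[NH:7][CH:5](C)C`, put the difluoromethyl group on C1. C1 also carries H1 and the hydroxyl oxygen O8, and O8 carries H8. On the other side, C5 carries two methyl groups and is double-bonded to N7, and N7 carries a methylene group joined to the methyl ester. Reading the two sides, H1-C1 breaks, O8-H8 breaks, H1-C5 forms and H8-N7 forms. C1-O8 rises to a double bond and C5-N7 drops to a single bond.

The step drawn here, read from left to right, is an uncatalysed transfer of two hydrogens from an alcohol to an imine.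

The forecaster reasoned that both hydrogens would move in one cyclic event. It reasoned that no ions would form. The forecaster argued that the bonds to both hydrogens would have to stretch at once while the new bonds were only partly made. It argued that the electron-poor carbinol carbon would add to the barrier. The forecaster reasoned that forming the amine would release somewhat more energy than forming the aldehyde would consume. It judged that the fluorinated aldehyde would be comparatively unstable. It expected the step to release energy on balance.

The setting, unless another is named: electronic energy, ωB97M-V/def2-TZVP//B3LYP-D3(BJ)/def2-SVP, the gas phase, with a barrier measured from the separated molecules. The calculation finds a barrier of 28.1 kcal/mol at ωB97M-V/def2-TZVP//B3LYP-D3(BJ)/def2-SVP in the gas phase, in electronic energy, above the separated molecules. The blind forecast of 38.0 kcal/mol for the barrier in electronic energy above the separated molecules at ωB97M-V/def2-TZVP//B3LYP-D3(BJ)/def2-SVP in the gas phase was 9.9 kcal/mol too high.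

The first correction yields a barrier of 27.6 kcal/mol at ωB97M-V/def2-TZVP//B3LYP-D3(BJ)/def2-SVP in the gas phase, in electronic energy with zero-point energy, above the separated molecules. Next comes a barrier of 26.8 kcal/mol at ωB97M-V/def2-TZVP//B3LYP-D3(BJ)/def2-SVP in the gas phase, in enthalpy, above the separated molecules. The free energy of activation is the free-energy difference between the saddle point and the starting molecules, the quantity that enters the rate of a step. Harmonic modes give a barrier of 41.9 kcal/mol at ωB97M-V/def2-TZVP//B3LYP-D3(BJ)/def2-SVP in the gas phase, in free energy (harmonic, 1 atm), above the separated molecules. A change of standard state gives a barrier of 40.0 kcal/mol at ωB97M-V/def2-TZVP//B3LYP-D3(BJ)/def2-SVP in the gas phase, in free energy (harmonic, 1 M), above the separated molecules. The treatment of low modes gives a barrier of 42.1 kcal/mol at ωB97M-V/def2-TZVP//B3LYP-D3(BJ)/def2-SVP in the gas phase, in free energy (low modes after Grimme, 1 atm), above the separated molecules. Both changes at once give a barrier of 40.2 kcal/mol at ωB97M-V/def2-TZVP//B3LYP-D3(BJ)/def2-SVP in the gas phase, in free energy (low modes after Grimme, 1 M), above the separated molecules.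

Now the level of theory. Level after level on the same structures (the saddle point and the minima on both sides, from B3LYP-D3(BJ)/def2-SVP), the barrier in electronic energy above the separated molecules in the gas phase reads 15.5 kcal/mol at B3LYP-D3(BJ)/def2-SVP, 26.8 kcal/mol at B3LYP/6-31G(d), 23.1 kcal/mol at B3LYP-D3(BJ)/def2-TZVP, 22.2 kcal/mol at PBE0-D3(BJ)/def2-TZVP and 28.1 kcal/mol at ωB97M-V/def2-TZVP. For the first of three comparisons, with B3LYP-D3(BJ)/def2-SVP as the reference, B3LYP/6-31G(d)//B3LYP-D3(BJ)/def2-SVP gives a barrier, counted from the separated molecules, that is 11.3 kcal/mol higher, in electronic energy in the gas phase. For the second, with B3LYP-D3(BJ)/def2-SVP as the reference, B3LYP-D3(BJ)/def2-TZVP//B3LYP-D3(BJ)/def2-SVP gives a barrier, counted from the separated molecules, that is 7.6 kcal/mol higher, in electronic energy in the gas phase. For the third, with B3LYP-D3(BJ)/def2-SVP as the reference, PBE0-D3(BJ)/def2-TZVP//B3LYP-D3(BJ)/def2-SVP gives a barrier, counted from the separated molecules, that is 6.7 kcal/mol higher, in electronic energy in the gas phase.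

Where the step leads is the last point. The path closes with a reaction energy of 8.6 kcal/mol at B3LYP-D3(BJ)/def2-SVP in the gas phase, in electronic energy, between the minima at the two ends of the path. The same minima show a reaction energy of 8.9 kcal/mol at ωB97M-V/def2-TZVP//B3LYP-D3(BJ)/def2-SVP in the gas phase, in electronic energy, between the minima at the two ends of the path. The two sides show a reaction energy of 3.3 kcal/mol at ωB97M-V/def2-TZVP//B3LYP-D3(BJ)/def2-SVP in the gas phase, in electronic energy, between the separate, relaxed molecules of the two sides. The blind forecast of -3.0 kcal/mol for the reaction energy in electronic energy between the separate, relaxed molecules of the two sides at ωB97M-V/def2-TZVP//B3LYP-D3(BJ)/def2-SVP in the gas phase was 6.3 kcal/mol too low.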